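`C=C/[CH:5]=[N+:9](/C)[O-:2].C[C:6]#[C:3]C1OCCO1`

Five atoms make up the ring in which the bonds change: C5, N9, O2, C6 and C3. Trust nothing until it has been checked against the drawing, so here is the reaction with its labels: `C=C/[CH:5]=[N+:9](/C)[O-:2].C[C:6]#[C:3]C1OCCO1>>C=C[C@H:5]1[N:9](C)[O:2][C:6](C)=[C:3]1C1OCCO1`.

On the left, C5 carries one hydrogen and a vinyl group and is doubly bonded to N9. N9 bears a methyl group and O2, with the formal positive charge on N9 and the formal negative charge on O2. In the alkyne, C6 bears a methyl group, and C3 bears a saturated ring of five atoms with two oxygens in it.

Now check the right side. Two bonds form, C5-C3 and O2-C6, and they close a ring of five atoms with no formal charges. C5-N9 drops to a single bond. C3-C6, drawn triple on the left, is drawn double on the right. The vinyl group stays on C5, and the ring with two oxygens stays on C3. N9 now bears C5, O2 and its methyl group.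

The step drawn here, read from left to right, is a 1,3-dipolar cycloaddition of a nitrone to an alkyne.

A name is only a name; heights and distances have to come from the calculation. What follows is electronic energy at B3LYP-D3(BJ)/def2-SVP in the gas phase, with each barrier counted from the complex of the two partners, wherever nothing else is named. Throughout, bond orders are Wiberg bond orders in the IAO basis.

Take C5 and C3, then O2 and C6: what separates each pair near the start of the stretch? Once 1% of the stretch of the path in which the bonds change lies behind, the electronic energy at B3LYP-D3(BJ)/def2-SVP in the gas phase has come to 9.3 kcal/mol above the complex of the two partners; C5-C3 measures 2.67 Å (bond order 0.05), O2-C6 measures 2.50 Å (0.06).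

Where does the transition state lie? The transition state comes at 43% of the stretch of the path in which the bonds change.

And what do C5-C3 and O2-C6 look like at that very point? Once 43% of the stretch of the path in which the bonds change lies behind, the electronic energy at B3LYP-D3(BJ)/def2-SVP in the gas phase has come to 18.7 kcal/mol above the complex of the two partners; C5-C3 measures 2.18 Å (bond order 0.32), O2-C6 measures 2.07 Å (0.33).

How high is that saddle point, and does a second method tell the same tale? The calculation gives an 18.7 kcal/mol barrier in electronic energy above the complex of the two partners at B3LYP-D3(BJ)/def2-SVP in the gas phase. Beside it stands a 19.7 kcal/mol barrier in electronic energy above the complex of the two partners at ωB97M-V/def2-TZVP//B3LYP-D3(BJ)/def2-SVP in the gas phase.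

How far have the bond changes really come at the transition state? Judged by how far the bond changes have come at the transition state, 32% on average (under 40% early, over 60% late), the transition state is early; the per cent of the stretch says where it lies on the way, which is another measure. In the calculation, the path runs in one stage.

How close do C5 and C3, and O2 and C6, stand near the close of the stretch? Once 98% of the stretch of the path in which the bonds change lies behind, the electronic energy at B3LYP-D3(BJ)/def2-SVP in the gas phase has come to 21.3 kcal/mol below the complex of the two partners; C5-C3 measures 1.58 Å (bond order 0.92), O2-C6 measures 1.44 Å (0.98).

From the point at 98% of that stretch the energy has 14.1 kcal/mol yet to fall to the minimum at the product end of the path. For the whole step, the calculation has a reaction energy that comes to -35.4 kcal/mol in electronic energy between the minima at the two ends of the path at B3LYP-D3(BJ)/def2-SVP in the gas phase.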